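`C[CH2:4]C.N[N:1](O)[CH:3]=O`

Two methyl groups sit on C4 and an amino group and a hydroxy group sit on N1 in the reaction as drawn: `C[CH2:4]C.N[N:1](O)[CH:3]=O>>C[CH:4](C)[CH:3]=O.N[NH:1]O`.

A class here gathers steps in which the same bonds change; in this step a carbon-carbon bond forms, a hydrogen-nitrogen bond forms, a carbon-hydrogen bond breaks and a carbon-nitrogen bond breaks; its fellow members are steps that start from two molecules, from a public data set, recomputed here. The sorting looks at the changing bonds and at which of them share an atom, at nothing beyond in the molecules; the members hold up to 10 non-hydrogen atoms.

What are the two molecules? One is propane, a chain of three carbons, with C4 as its central carbon, which carries H4 and a second hydrogen. The other is a hydrazine with a formyl group on one nitrogen: N1 is joined to the amino nitrogen, to the hydroxy oxygen and to C3, and C3 carries its own hydrogen and a double bond to oxygen. Neither molecule carries a formal charge.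

Which bonds change? C4-H4 breaks and N1-C3 breaks, while C4-C3 forms and H4-N1 forms. At the saddle point the reacting atoms C4, H4, N1 and C3 form a ring of four atoms.

What is new in the products? C4 now bears the formyl group beside its two methyl groups and one hydrogen, in isobutyraldehyde. N1 now bears the former H4 beside the amino and hydroxy groups, in a hydroxyhydrazine.

The two barriers are taken from the separated molecules; one level serves throughout, B3LYP-D3(BJ)/def2-SVP in the gas phase, for geometries and harmonic frequencies too; in this class two molecules meet at the saddle point. Zero-point energy is what a molecule's vibrations keep at absolute zero; a barrier takes in its change from starting point to saddle point. For this step the calculation gives 67.4 kcal/mol in electronic energy and 65.1 kcal/mol with zero-point energy: its correction is -2.3 kcal/mol. Four in five of 130 counted steps of the class show a correction from -2.6 kcal/mol to -0.4 kcal/mol, median -1.6 kcal/mol; this step's correction lies inside that range. The rule to carry over: electronic barrier less 1.6 kcal/mol gives the barrier with zero-point energy, within 1.2 kcal/mol for at least four in five counted steps. Tried on this step: 67.4 kcal/mol with 1.6 kcal/mol taken off comes to 65.8 kcal/mol; the calculation gives 65.1 kcal/mol: 0.7 kcal/mol off, inside the margin.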